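`C[C@@H:7]1[CH:8]=[C:9](Oc2ccccc2)[CH2:6][S:5]1(=O)=O>>C/[CH:7]=[CH:8]/[C:9](Oc1ccccc1)=[CH2:6].O=[S:5]=O`

`CC(=O)OC[C:9]1=[CH:8][C@H:7](C)[S:5](=O)(=O)[CH2:6]1>>CC(=O)OC[C:9](/[CH:8]=[CH:7]/C)=[CH2:6].O=[S:5]=O`

Each of the two reactions drawn here, read from left to right, is a cheletropic loss of sulfur dioxide from a 3-sulfolene to a diene.

Single change between the two structures, handedness aside: the group on C9. The phenoxy member has an oxygen on C9 that carries a phenyl ring; the acetoxymethyl member has a methylene on C9, then an oxygen, then an acetyl group. Everything else in the two drawings is the same, except that C7, each reactant's only stereocentre, is drawn with opposite configurations, which makes no difference to the barriers.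

Each reactant is a five-membered ring: S5 is bonded to C6 and C7, C6 to C9, C9 to C8 by the ring double bond, and C8 to C7. S5 carries two oxygens, C7 a methyl group and a hydrogen, C6 two hydrogens.

In both members two bonds break, C7-S5 and C6-S5, and the ring opens at sulfur. No new bond joins two atoms that were apart. C7-C8 rises to a double bond, C9-C6 rises to a double bond, and C8-C9 drops to a single bond.

Where the group sits: C9 is an end of neither breaking bond. It is next to C6, which loses its bond to S5, and its own ring bonds to C6 and C8 change order. The bond from C9 to the group stays as drawn.

Products: S5 with its two oxygens becomes sulfur dioxide. The carbon part is an open-chain diene with C6 as the methylene end, C7 as the end bearing the methyl group, the C7-C8 double bond drawn trans, and the group still on C9, an inner carbon of the diene.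

Both members' barriers are counted from the reactant at its lowest located minimum; one set of geometries, from B3LYP-D3(BJ)/def2-SVP, serves both levels; the kind of energy and the medium stay the same throughout: electronic energy, in the gas phase; which barrier is the lower is said only for gaps over 1.0 kcal/mol.

The phenoxy member's barrier stands at 17.1 kcal/mol and the acetoxymethyl member's at 16.2 kcal/mol at B3LYP-D3(BJ)/def2-SVP: 0.9 kcal/mol apart, and so too close to call.

The barriers at B3LYP-D3(BJ)/def2-TZVP are 21.0 kcal/mol for the phenoxy member and 22.2 kcal/mol for the acetoxymethyl member: the two lie 1.2 kcal/mol apart, and the phenoxy member has the lower barrier.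

The change from B3LYP-D3(BJ)/def2-SVP to B3LYP-D3(BJ)/def2-TZVP moves the phenoxy member's barrier by +3.9 kcal/mol and the acetoxymethyl member's by +6.0 kcal/mol; taken as the acetoxymethyl member's barrier less the phenoxy member's, the gap is -0.9 kcal/mol at B3LYP-D3(BJ)/def2-SVP and +1.2 kcal/mol at B3LYP-D3(BJ)/def2-TZVP, a move of 2.1 kcal/mol.

Among 397 counted pairs that 293 reactions of the class form, the sizes of the moves have these medians: 5.1 kcal/mol for a barrier, 0.5 kcal/mol for a gap; for eight of ten gaps the move is 1.2 kcal/mol or less; among the 225 pairs with a called gap at B3LYP-D3(BJ)/def2-SVP the order is the same at B3LYP-D3(BJ)/def2-TZVP for 183, the other way round for none and too close to call for 42; this pair is one of those counted.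

Should a further pair of this class come up, the gap at B3LYP-D3(BJ)/def2-TZVP is usually found within 1.2 kcal/mol of the gap at B3LYP-D3(BJ)/def2-SVP; against a gap's 0.5 kcal/mol, a barrier's own median move is 5.1 kcal/mol: twice as much or more; what is counted is how the change of level carries through a pair, not the error of either level.

This pair's own move of the gap, 2.1 kcal/mol, lies beyond the 1.2 kcal/mol of eight in ten; too close to call at B3LYP-D3(BJ)/def2-SVP, the pair's order is called at B3LYP-D3(BJ)/def2-TZVP: the phenoxy member has the lower barrier.

How often such an estimate holds was counted on some computed cases of the class; for further cases it may hold less often.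

The barriers are better taken from ωB97M-V/def2-TZVP, which on the same geometries gives 30.5 kcal/mol for the phenoxy member and 30.7 kcal/mol for the acetoxymethyl member. By those values the two barriers are too close to rank.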